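Start with what sits where in `C[C:8](=[CH2:5])[C:6](F)=[CH2:4].N#Cc1cccc([CH:9]=[O:2])c1>>C[C:8]1=[C:6](F)[CH2:4][O:2][C@@H:9](c2cccc(C#N)c2)[CH2:5]1`. Fluorine sits on C6, next to the methylene end C4. A methyl group sits on C8, next to the methylene end C5. C9 is the aldehyde carbon, with O2 as its oxygen, and it carries a benzene ring with a cyano group on it. C5-C9 and C4-O2 are the new bonds. C9-O2 drops to a single bond, C5-C8 drops to a single bond, C6-C4 drops to a single bond and C8-C6 rises to a double bond.

As drawn, from left to right, this step is a hetero-Diels-Alder reaction of a diene with a heterodienophile.

At the saddle point the reacting atoms form a ring of six atoms, in the exo arrangement. The forecaster reasoned that an aldehyde would go reluctantly onto a simple diene with no Lewis acid present. It expected the cyano group to help by pulling electron density from the carbonyl. The forecaster thought the methyl on C8 would enrich the diene somewhat. It reasoned that the fluorine on C6 would change the diene only modestly. The forecaster expected the swap of a carbon-oxygen pi bond and a carbon-carbon pi bond for two sigma bonds to release energy. It reasoned that the strong carbonyl pi bond would make that release less than in an all-carbon cycloaddition.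

How high is the climb? What follows is electronic energy at ωB97M-V/def2-TZVP on geometries from B3LYP-D3(BJ)/def2-SVP in the gas phase, with each barrier counted from the separated molecules, wherever nothing else is named. The calculation arrives at a barrier that comes to 28.0 kcal/mol above the separated molecules, in electronic energy at ωB97M-V/def2-TZVP//B3LYP-D3(BJ)/def2-SVP in the gas phase. The blind forecast of 27.0 kcal/mol for the barrier in electronic energy above the separated molecules at ωB97M-V/def2-TZVP//B3LYP-D3(BJ)/def2-SVP in the gas phase proved 1.0 kcal/mol too low, which counts as a hit.

Now keep the same saddle point and change the kind of energy. Zero-point energy brings a barrier that comes to 29.2 kcal/mol above the separated molecules, in electronic energy with zero-point energy at ωB97M-V/def2-TZVP//B3LYP-D3(BJ)/def2-SVP in the gas phase. The enthalpy of activation is the difference in enthalpy between the saddle point and the starting molecules. In enthalpy the step shows a barrier that comes to 28.7 kcal/mol above the separated molecules, in enthalpy at ωB97M-V/def2-TZVP//B3LYP-D3(BJ)/def2-SVP in the gas phase. Free energy brings a barrier that comes to 41.8 kcal/mol above the separated molecules, in free energy (harmonic, 1 atm) at ωB97M-V/def2-TZVP//B3LYP-D3(BJ)/def2-SVP in the gas phase. Treating the low modes after Grimme yields a barrier that comes to 43.0 kcal/mol above the separated molecules, in free energy (low modes after Grimme, 1 atm) at ωB97M-V/def2-TZVP//B3LYP-D3(BJ)/def2-SVP in the gas phase. The standard state is the last switch. The harmonic treatment there yields a barrier that comes to 39.9 kcal/mol above the separated molecules, in free energy (harmonic, 1 M) at ωB97M-V/def2-TZVP//B3LYP-D3(BJ)/def2-SVP in the gas phase. The low-mode treatment there yields a barrier that comes to 41.1 kcal/mol above the separated molecules, in free energy (low modes after Grimme, 1 M) at ωB97M-V/def2-TZVP//B3LYP-D3(BJ)/def2-SVP in the gas phase.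

Other methods come next. On the geometries optimised at B3LYP-D3(BJ)/def2-SVP, the saddle point's and those of the minima on both sides, the barrier in electronic energy above the separated molecules in the gas phase comes to 22.3 kcal/mol at B3LYP-D3(BJ)/def2-SVP, 29.4 kcal/mol at B3LYP/6-31G(d), 22.3 kcal/mol at PBE0-D3(BJ)/def2-TZVP and 28.0 kcal/mol at ωB97M-V/def2-TZVP. Taking the geometry's own method as the start, from B3LYP-D3(BJ)/def2-SVP to B3LYP/6-31G(d)//B3LYP-D3(BJ)/def2-SVP the barrier, counted from the separated molecules, rises by 7.1 kcal/mol; both barriers are in electronic energy in the gas phase. The second comparison runs the same way: from B3LYP-D3(BJ)/def2-SVP to PBE0-D3(BJ)/def2-TZVP//B3LYP-D3(BJ)/def2-SVP the barrier, counted from the separated molecules, moves by 0.0 kcal/mol: the two values count as about the same; both barriers are in electronic energy in the gas phase.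

Solvent comes in last, through two continuum models for each of two solvents. In the first solvent, at B3LYP-D3(BJ)/def2-SVP, in electronic energy, a conductor-like polarizable continuum model of acetonitrile in place of the gas phase moves the barrier, counted from the separated molecules, by 0.6 kcal/mol: the two values count as about the same. With the second model, at B3LYP-D3(BJ)/def2-SVP, in electronic energy, the SMD (solvation model based on density) continuum model of acetonitrile in place of the gas phase moves the barrier, counted from the separated molecules, by 0.2 kcal/mol: the two values count as about the same. Turning to the other solvent, at B3LYP-D3(BJ)/def2-SVP, in electronic energy, a conductor-like polarizable continuum model of toluene in place of the gas phase moves the barrier, counted from the separated molecules, by 0.3 kcal/mol: the two values count as about the same. With its second model, at B3LYP-D3(BJ)/def2-SVP, in electronic energy, the SMD (solvation model based on density) continuum model of toluene in place of the gas phase moves the barrier, counted from the separated molecules, by 0.4 kcal/mol: the two values count as about the same.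

That leaves the place where the step ends. The path closes with a reaction energy of -19.1 kcal/mol between the minima at the two ends of the path, in electronic energy at B3LYP-D3(BJ)/def2-SVP in the gas phase. It also carries a reaction energy of -21.8 kcal/mol between the minima at the two ends of the path, in electronic energy at ωB97M-V/def2-TZVP//B3LYP-D3(BJ)/def2-SVP in the gas phase. The two sides show a reaction energy of -24.8 kcal/mol between the separate, relaxed molecules of the two sides, in electronic energy at ωB97M-V/def2-TZVP//B3LYP-D3(BJ)/def2-SVP in the gas phase. The blind forecast of -21.0 kcal/mol for the reaction energy in electronic energy between the separate, relaxed molecules of the two sides at ωB97M-V/def2-TZVP//B3LYP-D3(BJ)/def2-SVP in the gas phase proved 3.8 kcal/mol too high.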